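How high is the barrier to turning this amide about its carbonyl-nitrogen bond? Here is the drawing: `c1cc(ccc1/[CH:2]=[CH:7]/[C:5]([NH:6][c:1]1sc2ncnc(Nc3cc(Cl)c(Cl)cc3)c2[cH:4]1)=[O:8])O`. The moving part is C5-N6, which joins the carbonyl carbon to the amide nitrogen. What happens here is a turn about the bond from carbon to nitrogen in an N-aryl amide. On the nitrogen sit H6 and C1, a carbon of a thiophene fused to a pyrimidine, and that pyrimidine carries an amino link to a chlorine-bearing phenyl ring; on the carbonyl side, C5 bonds to O8 and to C7, and the alkene C7 and C2 leads out to a phenol ring. OrbMol v2 (a neural network potential) produced both geometries and energies.

The forecaster began by treating C5-N6 as a bond with partial double-bond character, with the nitrogen lone pair feeding into the carbonyl. With C1 on the side of O8, the start looked like the usual low-energy secondary amide, its ring lying almost in plane and O8 perhaps making a weak contact with the hydrogen on C4 or the ring sulfur. The end form was placed somewhat higher, because the ring there crowded the alkene carbon C7. At the transition state, the forecaster pictured the lone pair leaving the carbonyl π system and the nitrogen pyramidalising, with the resonance lost, and took a simple alkyl amide as the benchmark. Several features seemed to cut that cost: the electron-poor fused rings already shared the lone pair and could keep sharing it, the alkene and phenol ring left the carbonyl asking less of nitrogen, and the amide bond began weakened while crowding changed little. The axis was pictured stretching almost to a single bond, held just short of a saturated one because C5 stayed trigonal.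

The potential imitates ωB97M-V/def2-TZVPD. Now the profile, point by point. Gas-phase electronic energy is meant, measured from the first minimum. The computation shows a 13.0 kcal/mol barrier. The path started from one starting conformer. The end minus the start comes to 0.2 kcal/mol, and the two count as level. The side of O8 is held by C1 at the start and by H6 at the end. The torsion angle O8-C5-N6-H6 goes from about 180° at the start to 87° at the transition state and to about 0° at the end. The torsion angle O8-C5-N6-C1 runs from about -5° through -57° at the saddle point to about -160°. Next comes the axis itself. C5-N6 comes to 1.45 Å at the saddle point, against 1.38 Å at the start and 1.39 Å at the end. The total of the bond angles around N6 is 360° at the start, about 350° in the transition state and 357° at the end. Only one of the two ways over the top was calculated. Then the neighbouring bonds. At the start C5-C7 is 1.48 Å, at the transition state 1.47 Å, at the end 1.48 Å. The departure from flat about C5-C7 runs from about 0° at the start to about 5° at the saddle and to about 15° at the end. The twist about N6-C1 (zero when flat) moves from about 10° through about 10° at the saddle to about 50°. The group joined through N6-C1 turns as well. Time to score the forecast. For the barrier the forecast stood at 15.0 kcal/mol, 2.0 kcal/mol too high, and the guess of 1.44 Å for the axis at the transition state lay 0.01 Å too short.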